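In `CC[C:8](=[O:4])/[CH:2]=[C:6](/C)[O:7][SiH:1](C)C>>CC/[C:8]([O:4][SiH:1](C)C)=[CH:2]/[C:6](C)=[O:7]`, the bond O4-Si1 has to be made and the bond O7-Si1 has to be broken. The step drawn here, read from left to right, is a 1,5-shift of a silyl group between the two oxygens of a silyl enol ether of a 1,3-dicarbonyl compound. The reactant `CC[C:8](=[O:4])/[CH:2]=[C:6](/C)[O:7][SiH:1](C)C` is an open chain of six carbon atoms with a silyl group on one of its two oxygens. At one end of the reacting stretch stands C8, a carbonyl carbon: it carries an ethyl group, a double bond to O4 and a single bond to C2. C2 bears one hydrogen and a double bond to C6. C6 carries a methyl group and a single bond to O7. O7 is bonded to Si1, and Si1 carries one hydrogen and two methyl groups, all three of which stay on it in the product. As drawn, C8 and O7 stand on the same side of the C2-C6 double bond. In the reactant, O4 is bonded to C8 alone, and it is the atom that takes up Si1. Beyond the two bonds to silicon, four bonds of the chain change order. C8-C2 rises to a double bond and C6-O7 rises to a double bond, while O4-C8 drops to a single bond and C2-C6 drops to a single bond. The product `CC/[C:8](=[CH:2]/[C:6](C)=[O:7])[O:4][SiH:1](C)C` is again a silyl enol ether, now with the silyl group on O4, on the carbon that bears the ethyl group, and with a ketone at C6, which bears the methyl group. Barriers from the reactant at its lowest located minimum, in electronic energy, in the gas phase, on geometries optimised at B3LYP-D3(BJ)/def2-SVP. From B3LYP-D3(BJ)/def2-SVP to ωB97M-V/def2-TZVP this step's barrier goes from 7.4 kcal/mol to 6.8 kcal/mol: by -0.6 kcal/mol. Among the 49 steps of its class computed alike the median move is +0.1 kcal/mol; between -0.5 kcal/mol and +0.5 kcal/mol lie eight of ten: this step lies under the lower end of that span. The class's median move, +0.1 kcal/mol, is small: what counts on a next step of this class computed alike is the allowance: the barrier at B3LYP-D3(BJ)/def2-SVP with the median added came within 0.6 kcal/mol of the barrier at ωB97M-V/def2-TZVP in eight of ten or more of these steps. On this step itself 7.4 kcal/mol with the median added gives 7.5 kcal/mol, 0.7 kcal/mol from the 6.8 kcal/mol at ωB97M-V/def2-TZVP: outside that allowance.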